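`O=[C:7]=[CH:3]Br.COC[CH:6]=[O:5]>>COC[C@H:6]1[C@@H:3](Br)[C:7](=O)[O:5]1`

`O=[C:7]=[CH:3]Br.C[CH:6]=[O:5]>>C[C@H:6]1[C@@H:3](Br)[C:7](=O)[O:5]1`

Each of the two reactions drawn here, read from left to right, is a [2+2] cycloaddition of a ketene with a carbonyl compound to a beta-lactone.

One group separates the two drawings: on C6 the methoxymethyl member carries a methoxymethyl group, and the methyl member carries a methyl group. The ketene partner in both is bromoketene: C3 bears the bromine and one hydrogen and is double-bonded to C7, which also holds a double bond to its oxygen. The carbonyl partner is an aldehyde, methoxyacetaldehyde in the methoxymethyl member and acetaldehyde in the methyl member, with C6 double-bonded to O5 and bearing one hydrogen. In both reactions two bonds form, C3-C6 and C7-O5, while C3-C7 drops to a single bond and C6-O5 drops to a single bond. The changed group stands directly on C6, an atom that gains a bond. Each product is a four-membered lactone ring with bromine and the aldehyde's group on neighbouring ring carbons. The ring runs through C3, C6, O5 and C7, with C7 as the lactone carbonyl carbon.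

Either member's barrier starts from the separated molecules; each structure is optimised at B3LYP-D3(BJ)/def2-SVP, and the harmonic frequencies are computed on it at the same level; all barriers here come from one level, B3LYP-D3(BJ)/def2-SVP, in the gas phase; at 1.0 kcal/mol or less a gap counts as too close to call; the free energies are for 298.15 K, each molecule taken as an ideal gas at 1 atm; two freely moving molecules have become one body at the saddle point, which trades translation and rotation for vibration, and the free energy counts this trade where the electronic energy does not.

The methoxymethyl member's barrier stands at 14.2 kcal/mol and the methyl member's at 15.7 kcal/mol in electronic energy; between the two lies a gap of 1.5 kcal/mol, the methoxymethyl member being the lower.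

For the methoxymethyl member the barrier in free energy is 28.3 kcal/mol, for the methyl member it is 29.7 kcal/mol: the two lie 1.4 kcal/mol apart, and the methoxymethyl member has the lower barrier.

The barriers move by +14.1 kcal/mol for the methoxymethyl member and by +14.0 kcal/mol for the methyl member between electronic energy and free energy; the gap, the methyl member's barrier less the methoxymethyl member's, goes from +1.5 kcal/mol to +1.4 kcal/mol: a move of 0.1 kcal/mol.

Across 461 counted pairs of 357 reactions in this class, 14.1 kcal/mol is the median size of a barrier's move and 0.3 kcal/mol that of a gap's; eight of ten gaps move by 0.8 kcal/mol or less; among the 338 pairs with a called gap in electronic energy the order is the same in free energy for 325, the other way round for none and too close to call for 13; this pair is one of those counted.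

As for a further pair of this class, take the gap in electronic energy as the estimate of the gap in free energy, usually to within 0.8 kcal/mol; a single barrier is another matter: its median move, 14.1 kcal/mol, is at least twice the gap's, 0.3 kcal/mol; how true the harmonic treatment is lies outside these numbers.

This pair's gap moves by 0.1 kcal/mol, within the 0.8 kcal/mol that eight of ten keep; the pair's order holds: the methoxymethyl member has the lower barrier in electronic energy and in free energy.

How often such an estimate holds was counted on some computed cases of the class; for further cases it may hold less often.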